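Take this reaction and read off what sits at each end of it: `Clc1cccc([CH2:3]/[CH:1]=[CH:5]\[CH:4]=[CH:8]/[CH:9]=[CH2:11])c1>>Clc1cccc(/[CH:3]=[CH:1]/[CH:5]=[CH:4]\[CH:8]=[CH:9]/[CH3:11])c1`. As drawn, from left to right, this step is a [1,7]-sigmatropic hydrogen shift.

What sits on C3? You find two hydrogens, one of them named H3, and a chlorophenyl group, with the chlorine meta to the ring carbon that carries C3. C3 also has a single bond to C1, which starts an open chain. And what sits at the other end of that chain? C11 is a methylene end, with two hydrogens and a double bond to C9. Between C3 and C11 lie C1, C5, C4, C8 and C9, in that order, and each of these five carbons carries one hydrogen and no other group. The reactant is therefore a triene: its double bonds are C1-C5, C4-C8 and C9-C11, and its chain holds seven carbons if you count from C3 to C11. The double bonds C1-C5 and C4-C8 are drawn cis.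

Which bonds change? H3-C3 breaks and H3-C11 forms. C3-C1 rises to a double bond, C5-C4 rises to a double bond, and C8-C9 rises to a double bond. C1-C5 drops to a single bond, C4-C8 drops to a single bond, and C9-C11 drops to a single bond.

What is new in the product? C3 now bears one hydrogen and a double bond to C1, with the ring and C5 drawn trans across it, and C11 now bears three hydrogens, as a methyl group on C9.

Gas phase, electronic energies, barriers from the reactant at its lowest located minimum; the geometries come from B3LYP-D3(BJ)/def2-SVP. 18.2 kcal/mol at B3LYP-D3(BJ)/def2-SVP, 20.3 kcal/mol at B3LYP-D3(BJ)/def2-TZVP: this step's barrier moves by +2.1 kcal/mol between the two. Among the 151 steps of its class computed alike the median move is +2.1 kcal/mol; between +1.8 kcal/mol and +2.7 kcal/mol lie eight of ten: this step lies inside that span. The barrier at B3LYP-D3(BJ)/def2-SVP with the class's median added came within 0.6 kcal/mol of the barrier at B3LYP-D3(BJ)/def2-TZVP in eight of ten or more of these steps: allow for as much on a next step of the class. For this step the sum is 20.3 kcal/mol and the barrier at B3LYP-D3(BJ)/def2-TZVP 20.3 kcal/mol: 0.0 kcal/mol apart, within the allowance.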